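Which bonds change in the step `C[N+:2](C)([C@@H:9](CCC(F)F)[CH3:7])[O-:5]>>FC(F)CC[CH:9]=[CH2:7].C[N:2](C)[OH:5]`, and what barrier does the calculation give for it? The reactant `[CH3:7][C@H:9](CCC(F)F)[N+:2](C)(C)[O-:5]` is an amine oxide. Its nitrogen N2 carries a formal positive charge and four substituents: two methyl groups, O5 with a formal negative charge, and C9. C9 is a stereocentre bearing one hydrogen, the methyl carbon C7, and a chain of two methylene groups that ends in a difluoromethyl group. H7 is one of the three hydrogens on C7, and O5 is joined to C7 through N2 and C9. The step drawn here, read from left to right, is a Cope elimination. Two bonds break, H7-C7 and C9-N2, and one forms, H7-O5. C7-C9 rises to a double bond in the alkene `[CH2:7]=[CH:9]CCC(F)F`, with C7 now a methylene end and C9 bearing one hydrogen and the chain. The other product is the neutral hydroxylamine `C[N:2](C)[OH:5]`, with the former H7 now on O5. Geometries from B3LYP-D3(BJ)/def2-SVP; on them electronic energies in the gas phase, barriers from the reactant at its lowest located minimum. +2.2 kcal/mol: by so much this step's barrier moves from B3LYP/def2-SVP, 18.3 kcal/mol, to B3LYP-D3(BJ)/def2-SVP, 20.5 kcal/mol. The median move among 81 steps of its class computed alike is +0.7 kcal/mol; the middle eight tenths reach from -0.2 kcal/mol to +1.6 kcal/mol: this step lies over the upper end of that span. The class moves by +0.7 kcal/mol in the median, by less than its allowance; on a single step the median may help or not; for a next step computed alike, put the B3LYP-D3(BJ)/def2-SVP barrier at the B3LYP/def2-SVP barrier plus the class's median, allowance 0.9 kcal/mol: of the steps counted, eight of ten or more bear that out. Left as it stands, this step's 18.3 kcal/mol at B3LYP/def2-SVP lies 2.2 kcal/mol from its barrier at B3LYP-D3(BJ)/def2-SVP; the median puts the sum at 19.0 kcal/mol, a distance of 1.5 kcal/mol: outside the allowance. This step is itself among the 81 steps counted. On the same geometries the more reliable ωB97M-V/def2-TZVP gives this step a barrier of 28.4 kcal/mol.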